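`CO/[CH:6]=[CH:9]/[CH:8]=[CH:1]/C.C[C:5]#[C:7]C#N`

C1-C5 and C6-C7 are the two bonds to be made in `CO/[CH:6]=[CH:9]/[CH:8]=[CH:1]/C.C[C:5]#[C:7]C#N>>CO[C@H:6]1[CH:9]=[CH:8][C@@H:1](C)[C:5](C)=[C:7]1C#N`, and no bond has to be broken outright. As drawn, from left to right, this step is a Diels-Alder reaction with an alkyne as the dienophile. One reactant, `C/[CH:1]=[CH:8]/[CH:9]=[CH:6]/OC`, is a diene: the double bonds C9-C6 and C1-C8 are joined through the single bond C8-C9, and both are drawn trans. A methoxy group sits on C6 and a methyl group on C1, the two ends of the diene, and each of these carbons carries one hydrogen. The other reactant, `C[C:5]#[C:7]C#N`, is an alkyne whose triple bond C5-C7 bears a methyl group on C5 and a cyano group on C7; neither of these carbons carries hydrogen. The product, `CO[C@H:6]1[CH:9]=[CH:8][C@@H:1](C)[C:5](C)=[C:7]1C#N`, contains every atom of the two reactants in a six-membered carbocycle, with the ring sequence C1, C8, C9, C6, C7, C5. The new bond C6-C7 joins the methoxy-bearing carbon to the cyano-bearing carbon, and the new bond C1-C5 joins the two methyl-bearing carbons. C9-C6 and C1-C8 each drop to a single bond, C8-C9 rises to a double bond, and C5-C7 is a double bond in place of the triple bond. The two ring double bonds are separated on each side by one saturated carbon, C1 and C6, and these two carbons become stereocentres, each drawn with a defined configuration. Each reaction energy is taken between the separate, relaxed molecules of the two sides; all energies are electronic energies in the gas phase; the two levels differ in how the energy is computed, not in the structures: the geometries are those of B3LYP-D3(BJ)/def2-SVP. At B3LYP/def2-SVP this step's reaction energy is -42.3 kcal/mol; at B3LYP-D3(BJ)/def2-SVP it is -53.7 kcal/mol; that is a shift of -11.4 kcal/mol. For this class (393 counted steps), the median shift is -9.3 kcal/mol, with eight of ten between -11.8 kcal/mol and -7.0 kcal/mol; this step, one of those counted, lies inside that span. With a further step of this class in hand, its reaction energy at B3LYP/def2-SVP less 9.3 kcal/mol stands for the one at B3LYP-D3(BJ)/def2-SVP, allowing 2.5 kcal/mol, as far as that span reaches from the median; it is the shift's spread that the margin measures: how near either level comes to the true value is another matter. For this step the rule yields -42.3 kcal/mol less 9.3 kcal/mol, that is -51.6 kcal/mol; the value computed at B3LYP-D3(BJ)/def2-SVP is -53.7 kcal/mol, a gap of 2.1 kcal/mol, inside the margin; without the median shift the two values lie 11.4 kcal/mol apart.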